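Question: how high is the barrier of the ring closure between `[CH2:3]=[CH:2][C:5](=[CH2:9])Cl` and `N#C/[CH:6]=[CH:8]/Cl`, and which of its several values is meant?

Begin with the groups on the reacting atoms. In the diene, C5 bears a chlorine and stands between C2 and the methylene end C9, while C3 is the other methylene end. In the alkene, C6 bears the cyano group and C8 a chlorine. C3-C8 forms and C9-C6 forms in the same step. C2-C5 rises to a double bond while C2-C3, C5-C9 and C6-C8 drop to single bonds, and the product `N#C[C@H]1CC(Cl)=CC[C@@H]1Cl` is a ring of six carbons. At the saddle point the reacting atoms form a ring of six atoms, in the exo shape.

The forecaster reasoned that a plain diene with a cyano-substituted alkene should have an ordinary barrier for this kind of addition. It expected the chlorine on C8, the orientation that joins C6 to C9, and the exo shape each to add a penalty. For the reaction energy the forecaster reasoned that two pi bonds would be traded for two sigma bonds. It expected the gain to be reduced by the lost conjugation of the cyano group and by the two neighbouring ring substituents.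

First the convention: unless something else is named, an energy here is an electronic energy at ωB97M-V/def2-TZVP on geometries from B3LYP-D3(BJ)/def2-SVP in the gas phase, and a barrier is counted from the separated molecules. For this saddle point the calculation finds a barrier in electronic energy above the separated molecules at ωB97M-V/def2-TZVP//B3LYP-D3(BJ)/def2-SVP in the gas phase that comes to 20.8 kcal/mol. The blind forecast of 24.0 kcal/mol for the barrier in electronic energy above the separated molecules at ωB97M-V/def2-TZVP//B3LYP-D3(BJ)/def2-SVP in the gas phase was 3.2 kcal/mol too high. On the energy of the whole step, the blind forecast of -33.0 kcal/mol for the reaction energy in electronic energy between the separate, relaxed molecules of the two sides at ωB97M-V/def2-TZVP//B3LYP-D3(BJ)/def2-SVP in the gas phase was 16.8 kcal/mol too high.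

Now the kind of energy. With the vibrations at rest included, going from electronic energy to electronic energy with zero-point energy at B3LYP-D3(BJ)/def2-SVP in the gas phase raises the barrier, counted from the separated molecules, by 1.6 kcal/mol. Next, going from electronic energy to enthalpy at B3LYP-D3(BJ)/def2-SVP in the gas phase moves the barrier, counted from the separated molecules, by 0.8 kcal/mol, which counts as about the same. The free energy is a different matter: going from electronic energy to free energy (harmonic, 1 atm) at B3LYP-D3(BJ)/def2-SVP in the gas phase raises the barrier, counted from the separated molecules, by 14.5 kcal/mol. With the other treatment of the low modes, going from electronic energy to free energy (low modes after Grimme, 1 atm) at B3LYP-D3(BJ)/def2-SVP in the gas phase raises the barrier, counted from the separated molecules, by 15.1 kcal/mol. The standard state of a free energy for dissolved species is a fixed reference concentration of one mole per litre for every species, in place of the reference pressure used for a gas. Quoted for that state, the same saddle point has a barrier in free energy (harmonic, 1 M) above the separated molecules at ωB97M-V/def2-TZVP//B3LYP-D3(BJ)/def2-SVP in the gas phase that comes to 33.4 kcal/mol.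

Then the starting point of the count. The two partners form a complex on their way to the saddle point, and from it the climb is a barrier in electronic energy above the complex of the two partners at ωB97M-V/def2-TZVP//B3LYP-D3(BJ)/def2-SVP in the gas phase that comes to 23.7 kcal/mol. At the level of the geometries, counted from the complex of the two partners the barrier in electronic energy at B3LYP-D3(BJ)/def2-SVP in the gas phase is 3.9 kcal/mol higher than counted from the separated molecules. The depth of the complex is no sharp number here: in a double-zeta basis close partners borrow each other's basis functions, and that lowers both the complex and the transition state by a few kcal/mol against the separated molecules.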